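What happens when these two molecules meet, and how high is the barrier of the step?

Read the drawing for what sits at the reacting atoms: `C=C[C:7]#[N+:5][O-:3].CN(C)C(=O)[C:8]#[N:4]>>C=C[c:7]1[n:5][o:3][c:8](C(=O)N(C)C)[n:4]1`. In the molecule on the left, a vinyl group stands on C7, the carbon end of the chain of C7, N5 and O3; N5 carries the formal positive charge and O3 the formal negative one. In the other molecule, C8 bears the dimethylamide group through its carbonyl carbon, and N4 is the terminal atom of the cyano group.

As drawn, from left to right, this step is a 1,3-dipolar cycloaddition of a nitrile oxide to a nitrile.

Two bonds form: C7-N4 forms between the carbon of the nitrile oxide and the nitrogen of the nitrile, and O3-C8 forms between the oxygen of the nitrile oxide and the nitrile carbon. C7 and N5 are drawn with a triple bond in the reactant, as are C8 and N4; in the product, C7-N5 and N4-C8 are ring bonds. The new ring has five members, and in it C7 bears the vinyl group and C8 the dimethylamide group.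

In this class two molecules meet at the saddle point; its barriers here are measured from the separated molecules, at B3LYP-D3(BJ)/def2-SVP, gas phase, on that level's own geometries and harmonic frequencies.

A barrier with zero-point energy is the electronic barrier plus the change in the energy that vibrations retain at absolute zero.

The electronic barrier of this step, 6.9 kcal/mol, becomes 7.6 kcal/mol with zero-point energy: the correction amounts to +0.7 kcal/mol.

In the 66 steps counted for this class the median correction is +0.7 kcal/mol, four in five from +0.4 kcal/mol to +1.2 kcal/mol; this step's correction lies inside that range.

On a further step of the class add 0.7 kcal/mol to the electronic barrier and keep a margin of 0.5 kcal/mol: that held in at least four of five counted steps.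

Here: 6.9 kcal/mol plus 0.7 kcal/mol makes 7.6 kcal/mol, against 7.6 kcal/mol computed: 0.0 kcal/mol apart, inside the margin.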